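The task: trace the step `O=[S@:8](C1CC1)[O:9][CH2:3][CH:7]=[CH2:1]>>O=[S@@:8](C1CC1)([CH2:1][CH:7]=[CH2:3])=[O:9]` from its bonds to its barrier. Which of the two reacting bonds changes first along the path?

The step drawn here, read from left to right, is a [2,3] rearrangement of an allyl sulfinate to an allyl sulfone.

Start with the drawing. S8 carries the cyclopropyl ring, a doubly bonded oxygen and O9. O9 is joined to the methylene carbon C3, C3 is joined to C7, and C7 is joined by a double bond to the methylene end C1. In the product, S8 is bonded to C1 and keeps the cyclopropyl ring. C1-S8 forms and C3-O9 breaks. C1-C7 drops to a single bond, C7-C3 rises to a double bond, and O9-S8 rises to a double bond. Does sulfur take hold of C1 while O9 still clings to C3, or does O9 let go of C3 first?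

At the transition state the reacting atoms form a ring of five atoms. The optimised saddle point, a structure with a single imaginary frequency of 333i cm-1, has 2.52 Å for C1-S8 and 2.06 Å for C3-O9 at the transition state. For scale, the calculation has a C3-O9 distance of 1.43 Å at the reactant end of the path and a C1-S8 distance of 1.83 Å at the product end of the path.

How far has each bond come? By bond order is meant the Wiberg bond order in the IAO basis, by charge the IAO charge, at B3LYP-D3(BJ)/def2-SVP. C1-S8 has made 31% of its change in bond order at the transition state, while C3-O9 has made 62% of its change in bond order. Along the path C3-O9 changes before C1-S8, which answers the opening question. On average the two forming and breaking bonds stand at 47% of their change in bond order at the transition state, and this is a central transition state. Along the path the bonds change in one stage.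

The carbon chain poses its own question: where does the double bond stand at the saddle point? The optimised structure has C7-C3 with a bond order of 1.43 at the transition state and C1-C7 with a bond order of 1.50.

How do the charges on O9 and S8 compare between the reactant and the saddle point? Oxygen shows O9 with a charge of -0.57 e at the reactant end of the path and O9 with a charge of -0.74 e at the transition state. Sulfur shows S8 with a charge of 1.23 e at the reactant end of the path and S8 with a charge of 1.44 e at the transition state.

How high is the climb, and where does the step end? For the energies, here the level is ωB97M-V/def2-TZVP//B3LYP-D3(BJ)/def2-SVP in the gas phase, energies are told in free energy (harmonic, 1 atm) and a barrier is measured from the minimum at the reactant end of the path, save where something else is named. The calculation gives a barrier of 37.3 kcal/mol above the minimum at the reactant end of the path, in free energy (harmonic, 1 atm) at ωB97M-V/def2-TZVP//B3LYP-D3(BJ)/def2-SVP in the gas phase. Across the whole step there is a reaction energy of -10.1 kcal/mol between the minima at the two ends of the path, in free energy (harmonic, 1 atm) at ωB97M-V/def2-TZVP//B3LYP-D3(BJ)/def2-SVP in the gas phase.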